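One group is all that changes: a fluorine in one aldehyde, an ethoxy group in the other. The fluoro member pairs the ring `COc1ccoc1` with `O=CCF`. The ethoxy member pairs the same ring with `CCOCC=O`. I write out the fluoro reaction: `CO[c:2]1[cH:8][cH:9]o[cH:4]1.FC[CH:6]=[O:7]>>CO[C:2]1=[CH:8][C@@H:9]2O[C@H:4]1[O:7][C@H:6]2CF`. I read off the atoms. C6 is the aldehyde carbon and O7 is its oxygen. C9 and C4 are the two ring carbons bonded to the ring oxygen. Two bonds form: C9-C6 and C4-O7. In the product, C8-C2 rises to a double bond and C6-O7 drops to a single bond.

Now I place the change. The group sits on the methylene carbon attached to C6. That methylene gains no bond itself, but its neighbour C6 does. So the change stands next to a reacting atom. What does it do to the barrier? Which bond has come further at each saddle point? Where does the step end?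

I begin with the barrier and fix the convention: unless something else is named, an energy here is an electronic energy at ωB97M-V/def2-TZVP on geometries from B3LYP-D3(BJ)/def2-SVP in the gas phase and a barrier is counted from the separated molecules. Swapping the group in the calculation, I find that from the fluoro member to the ethoxy member the barrier in electronic energy above the separated molecules at ωB97M-V/def2-TZVP//B3LYP-D3(BJ)/def2-SVP in the gas phase goes up by 2.4 kcal/mol, from 20.9 kcal/mol to 23.3 kcal/mol.

On to the saddle points. Bond orders are Wiberg bond orders in the IAO basis, at B3LYP-D3(BJ)/def2-SVP. The group stands next to C6. The bond I ask about now is C9-C6. Has it come further than C4-O7? In the optimised structures, at the transition state of the fluoro member, C9-C6 is further along than C4-O7. I put the same question to the other member, and at the transition state of the ethoxy member, C9-C6 is further along than C4-O7.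

Next I set the two side by side. How long are the forming bonds, and how evenly have they changed? I compare them and see that the two members are about the same in the C9-C6 distance, the C4-O7 distance, the mean share of their change in bond order that the two forming bonds have made and the synchronicity, all at the transition state. Where on the path does each saddle point stand? I check, and the transition state is central in both members.

Now the end of the step. I compare the two products with their starting molecules: the reaction energy in electronic energy between the separate, relaxed molecules of the two sides at ωB97M-V/def2-TZVP//B3LYP-D3(BJ)/def2-SVP in the gas phase for the fluoro member, -7.5 kcal/mol, is lower than that for the ethoxy member, -5.4 kcal/mol.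

Last, I look at the barrier again: the barrier in electronic energy above the separated molecules at B3LYP-D3(BJ)/def2-SVP in the gas phase for the ethoxy member, 20.3 kcal/mol, is higher than that for the fluoro member, 18.1 kcal/mol.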